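On seeing `[CH2:8]=[C:6](OC)[O:5][CH2:4]/[CH:7]=[CH:3]/CCC` and `[CH2:4]=[CH:7][C@H:3](CCC)[CH2:8][C:6](=[O:5])OC` side by side, the forecaster thought of a sigmatropic shift of an allyl vinyl ether that carries an extra methoxy group on its vinyl part. The drawn structures say what must happen. C8 is the free methylene end of the vinyl unit, C6 bears the methoxy group and O5, and O5 is tied to the allyl chain through C4. At the other end of that chain, C3 carries the propyl group. The C8-C3 bond forms and the O5-C4 bond breaks. In the drawing C6-O5 rises to a double bond, which gives the ester carbonyl, and C4-C7 rises to a double bond, which gives the terminal vinyl group of the product, while C8-C6 and C7-C3 drop to single bonds. The six atoms C8, C6, O5, C4, C7 and C3 make up the ring at the transition state, and the path asked about is the chair.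

The forecaster reasoned that the carbon-oxygen bond should be more broken than the carbon-carbon bond is made at the top of the hill. It thought that the emerging carbonyl would let oxygen take up negative charge, while the allyl part would become somewhat cationic. The methoxy group on C6 was expected to feed the forming carbonyl, to push the bond breaking further and to bring the barrier below that of the unsubstituted parent. The forecaster argued that the propyl group on C3 would cost something in bond making, and that it would also steady positive character on the allyl part. For the geometry, the forecaster pictured a stretched breaking bond next to a forming bond that should still be long. The forecaster concluded that the transition state should come early, since it expected the formation of the carbonyl to release a good deal of energy.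

Now to the optimised chair. It is a proper saddle point, with a single imaginary frequency of 447i cm-1. The new carbon-carbon contact comes out as a C8-C3 distance of 2.48 Å at the transition state, to be set against a C8-C3 distance of 1.54 Å at the product end of the path. The blind forecast of 2.20 Å for C8-C3 at the transition state was 0.28 Å too short. The bond to oxygen starts with an O5-C4 distance of 1.44 Å at the reactant end of the path, and the saddle point shows an O5-C4 distance of 1.87 Å at the transition state. For this second length, the forecast of 1.90 Å for O5-C4 was 0.03 Å too long, which counts as a hit.

Distances tell only part of how far each bond has come. A word on definitions: bond orders are Wiberg bond orders in the IAO basis and charges are IAO charges, at B3LYP-D3(BJ)/def2-SVP. By that count the ring holds C8-C3 with a bond order of 0.25 at the transition state and O5-C4 with a bond order of 0.47. Put as progress, C8-C3 has covered 25% of the way to its product bond order, and O5-C4 has covered 48% of the way to its product bond order. The motion across the saddle can be split between the same two bonds: O5-C4 makes up 68% of the stretching of the two forming and breaking bonds in the imaginary mode. The other four bonds of the ring are in between their drawn values, with C6-O5 with a bond order of 1.32 at the transition state and C4-C7 with a bond order of 1.34 on one side. On the other side stand C8-C6 with a bond order of 1.50 and C7-C3 with a bond order of 1.57. As for the course of the whole event, along the path the bonds change in one stage. What about the position of the saddle point between the two ends? On average the two forming and breaking bonds stand at 37% of their change in bond order at the transition state. The blind forecast that the transition state would be early holds: the saddle point is early.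

That leaves the energies, and their convention comes before them: what follows is electronic energy at ωB97M-V/def2-TZVP on geometries from B3LYP-D3(BJ)/def2-SVP in the gas phase wherever nothing else is named, with each barrier counted from the reactant at its lowest located minimum. From ketene acetal to ester the calculation gives a -35.4 kcal/mol reaction energy in electronic energy between the separate, relaxed molecules of the two sides at ωB97M-V/def2-TZVP//B3LYP-D3(BJ)/def2-SVP in the gas phase. The climb to the chair is a barrier in electronic energy above the reactant at its lowest located minimum at ωB97M-V/def2-TZVP//B3LYP-D3(BJ)/def2-SVP in the gas phase that comes to 24.1 kcal/mol. Against that number, the blind forecast of 25.0 kcal/mol for the barrier in electronic energy above the reactant at its lowest located minimum at ωB97M-V/def2-TZVP//B3LYP-D3(BJ)/def2-SVP in the gas phase was 0.9 kcal/mol too high, which counts as a hit.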